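Look at the reactant as drawn, class: `C[N:3]([Cl:8])[B-:7]1([c:9]2ccccc2)OCCO1`. N3 carries a methyl group and Cl8, and it is bonded to B7. What else sits on B7? Two ring oxygens and a phenyl group attached through C9, and the boron bears the formal negative charge. Now read the whole step: `C[N:3]([Cl:8])[B-:7]1([c:9]2ccccc2)OCCO1>>C[N:3]([B:7]1OCCO1)[c:9]1ccccc1.[Cl-:8]`. C9-N3 forms, C9-B7 breaks and N3-Cl8 breaks, and chloride leaves. You can see the aromatic ring move from boron to nitrogen, while nitrogen and boron stay bonded to each other.

Now make one change. The second member is `C[N:3]([Cl:8])[B-:7]1([c:9]2cccnc2)OCCO1`, with a 3-pyridyl group on B7 in place of the phenyl group, and the rest of the molecule is untouched. Where does the change sit? The group as a whole stands on B7, an atom whose bond to C9 breaks, and C9 belongs to that group. The ring nitrogen itself stands two bonds from C9.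

That leaves you three questions. What happens to the barrier? What do the bonds look like at each transition state? And where does the step end?

Energies come next, and you need their convention: unless the sentence names something else, read every energy as electronic energy at ωB97M-V/def2-TZVP on geometries from B3LYP-D3(BJ)/ma-def2-SVP (with p functions on hydrogen) in a conductor-like polarizable continuum model of tetrahydrofuran and every barrier as measured from the minimum at the reactant end of the path; the geometries were optimised in that medium too. Take the barrier now. Going from the phenyl member to the 3-pyridyl member raises the barrier in electronic energy above the minimum at the reactant end of the path at ωB97M-V/def2-TZVP//B3LYP-D3(BJ)/ma-def2-SVP (with p functions on hydrogen) in a conductor-like polarizable continuum model of tetrahydrofuran by 1.6 kcal/mol, from 20.7 kcal/mol to 22.3 kcal/mol.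

Next come the transition states, one member at a time. For any talk of how far a bond has come, note that the bond orders are of Wiberg's kind, in the IAO basis, at B3LYP-D3(BJ)/ma-def2-SVP (with p functions on hydrogen). Begin at C9 in the phenyl member, the atom of the changed group that takes on a new partner. How does C9-N3 stand against N3-Cl8? At the transition state of the phenyl member, C9-N3 is less advanced than N3-Cl8. And C9-B7? At the transition state of the phenyl member, N3-Cl8 is further along than C9-B7. Ask the same two questions of the 3-pyridyl member. For the forming bond, N3-Cl8 is further along than C9-N3 at the transition state of the 3-pyridyl member. For the bond to boron, N3-Cl8 is further along than C9-B7 at the transition state of the 3-pyridyl member.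

Where along the path do these saddle points lie? The transition state is early in both members. Now put the two members side by side, bond by bond: what do the three bonds look like at that point? The two members are about the same in the C9-N3 distance, the C9-B7 distance, the N3-Cl8 distance, the share of its change in bond order that C9-N3 has made, the share of its change in bond order that C9-B7 has made and the share of its change in bond order that N3-Cl8 has made, all at the transition state.

Back to the third question, then: where does the step end? The reaction energy in electronic energy between the minima at the two ends of the path at ωB97M-V/def2-TZVP//B3LYP-D3(BJ)/ma-def2-SVP (with p functions on hydrogen) in a conductor-like polarizable continuum model of tetrahydrofuran for the 3-pyridyl member, -64.1 kcal/mol, is higher than that for the phenyl member, -66.0 kcal/mol.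

Last, turn to the method that made the geometries. It comes to a barrier for the phenyl member of 10.6 kcal/mol in electronic energy above the minimum at the reactant end of the path at B3LYP-D3(BJ)/ma-def2-SVP (with p functions on hydrogen) in a conductor-like polarizable continuum model of tetrahydrofuran. Beside that stands a barrier for the 3-pyridyl member of 12.4 kcal/mol in electronic energy above the minimum at the reactant end of the path at B3LYP-D3(BJ)/ma-def2-SVP (with p functions on hydrogen) in a conductor-like polarizable continuum model of tetrahydrofuran.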